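`[CH2:5]=[CH2:6].N[CH2:9][NH2:8]`

Begin with the ring of six reacting atoms at the saddle point, H9, C6, C5, H8, N8 and C9, which holds every bond change of this step: `[CH2:5]=[CH2:6].N[CH2:9][NH2:8]>>[H]/[N:8]=[CH:9]\N.[CH3:5][CH3:6]`. Sorted by what happens to the bonds, this step stands with steps that start from two molecules, from a public data set, recomputed at one level, in which likewise two carbon-hydrogen bonds form, a carbon-hydrogen bond breaks, a hydrogen-nitrogen bond breaks, a carbon-nitrogen single bond becomes a double bond and a carbon-carbon double bond becomes a single bond. The class takes in which changing bonds share an atom and leaves out all else in a structure; in size the members go up to 10 non-hydrogen atoms.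

What do you have on the left? One molecule is ethene, whose two methylene ends, C5 and C6, share a double bond. The other is methanediamine, a single carbon, C9, that bears two amino groups. At C9 you find H9, a second hydrogen, N8 and the other amino group. At N8 you find H8 and a second hydrogen. H9 and H8 therefore sit on neighbouring atoms of one molecule, and the two carbons of ethene are neighbours in the other.

Which bonds break? At the carbon of the diamine, C9-H9 breaks, and at its nitrogen, N8-H8 breaks. Which bonds form? H9-C6 forms at one end of ethene, and H8-C5 forms at the other. Within the diamine, C9-N8 rises to a double bond, and within ethene, C6-C5 drops to a single bond.

What is new on the right? You now have formamidine, where N8 bears one hydrogen and C9 bears one hydrogen and the amino group, and ethane, where C5 and C6 each bear three hydrogens.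

Measured from the separated molecules, the two barriers share one level, B3LYP-D3(BJ)/def2-SVP, which also gave geometries and harmonic frequencies; each gas counts as ideal, 1 atm, 298.15 K; in this class two molecules meet at the saddle point. Three terms lead from the electronic barrier to the free energy of activation: zero-point energy, thermal enthalpy, and minus the temperature times the entropy, each as a change. In free energy the barrier of this step reads 40.3 kcal/mol, in electronic energy 33.1 kcal/mol: they differ by the correction, +7.2 kcal/mol. By itself the entropy term is +11.2 kcal/mol: two molecules that moved freely are one unit at the saddle point, and that motion is now vibration. +8.4 kcal/mol is the median correction over 51 of the class's steps, and +7.5 kcal/mol to +9.2 kcal/mol holds four in five of them; the step told here lies under that range. A margin of 0.9 kcal/mol around the electronic barrier plus 8.4 kcal/mol took in at least four in five of these steps: keep it for a further step. On this step the rule predicts 41.5 kcal/mol, the calculation finds 40.3 kcal/mol, 1.2 kcal/mol away, outside the margin. B3LYP-D3(BJ)/def2-SVP puts this step's electronic barrier too low: on the same geometries ωB97M-V/def2-TZVP gives 43.6 kcal/mol.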